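Student: Which bonds change when this ester comes apart, and how high is the climb?

Tutor: Let us read the drawing patiently: `CC(C)[C@@H:8](C)[CH2:7][O:2][CH:5]=[O:1]>>CC(C)[C:8](C)=[CH2:7].[O:2]=[CH:5][OH:1]`. C8 carries a methyl group, an isopropyl group, H8 and C7. C7 is a methylene carbon, and it is bonded to O2. O2 belongs to the ester group, where it is joined to C5, and C5 carries the carbonyl oxygen O1. H8 is therefore bonded to the carbon next to the one that holds the ester oxygen. Reading across the arrow, H8-O1 forms, H8-C8 breaks and C7-O2 breaks. C8-C7 rises to a double bond, O2-C5 rises to a double bond, and C5-O1 drops to a single bond. The reacting atoms O1, C5, O2, C7, C8 and H8 make up a ring of six atoms at the transition state. As drawn, from left to right, this step is an ester pyrolysis (syn elimination of an acid from a carboxylic or carbonic ester).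

What should one look for? The forecaster reasoned that the alkyl groups on C8 would stabilise a partial positive charge building there as H8 departs, but it was mistaken about that charge, which in an ester pyrolysis builds on the carbon that loses the oxygen, here C7. It expected the more substituted alkene to lower the barrier as well. It also expected H8-C8 to change before H8-O1. The transition state should be central, with H8 bridging C8 and O1 and the C7-O2 bond appreciably stretched. The path should run in one stage, in a single continuous descent from the transition state to the products.

Now we can walk the path, with two conventions agreed beforehand. For the energies, unless something else is named, an energy here is an electronic energy at B3LYP-D3(BJ)/def2-SVP in the gas phase, and a barrier is counted from the minimum at the reactant end of the path. For the bonds, charges are IAO charges and bond orders are Wiberg bond orders in the IAO basis.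

Where does the transition state lie? The transition state comes at 69% of the stretch of the path in which the bonds change. The blind forecast that the transition state would be central holds: judged by how far the bond changes have come at the transition state, 51% on average (under 40% early, over 60% late), the transition state is central; the per cent of the stretch says where it lies on the way, which is another measure. Watch H8 between C8 and O1, and the C7-O2 bond, at that saddle point: at 69% of the stretch of the path in which the bonds change the electronic energy at B3LYP-D3(BJ)/def2-SVP in the gas phase is 48.9 kcal/mol above the minimum at the reactant end of the path, with H8-O1 at 1.36 Å (bond order 0.32), H8-C8 at 1.28 Å (0.48), C7-O2 at 2.04 Å (0.35).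

How high is the climb? The computed climb comes out as a barrier of 53.4 kcal/mol in electronic energy above the minimum at the reactant end of the path at ωB97M-V/def2-TZVP//B3LYP-D3(BJ)/def2-SVP in the gas phase. Beside it stands a barrier of 48.9 kcal/mol in electronic energy above the minimum at the reactant end of the path at B3LYP-D3(BJ)/def2-SVP in the gas phase. The blind forecast of 38.0 kcal/mol for the barrier in electronic energy above the minimum at the reactant end of the path at B3LYP-D3(BJ)/def2-SVP in the gas phase lies 10.9 kcal/mol under the calculated value.

And do the bonds change together or one after the other? H8-C8 reaches half of its change at 69% of the stretch of the path in which the bonds change, H8-O1 reaches half of its change at 71% of that stretch, and C7-O2 reaches half of its change at 65% of that stretch. The blind forecast that H8-C8 would change before H8-O1 along the path stays open: the calculation does not settle it. As for the course of the path, the forecast that the path would run in one stage holds: along the path the bonds change in one stage.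

Then take H8-O1, H8-C8 and C7-O2 once more: at 98% of the stretch of the path in which the bonds change the electronic energy at B3LYP-D3(BJ)/def2-SVP in the gas phase is 29.9 kcal/mol above the minimum at the reactant end of the path, with H8-O1 at 0.99 Å (bond order 0.74), H8-C8 at 1.79 Å (0.08), C7-O2 at 2.23 Å (0.06). The point at 98% of that stretch is not the path's end: its energy stands 21.7 kcal/mol above the minimum at the product end of the path. The calculation gives a reaction energy in electronic energy between the minima at the two ends of the path at B3LYP-D3(BJ)/def2-SVP in the gas phase that comes to 8.2 kcal/mol.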